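`C[C@@:7]1(c2ccc([N+](=O)[O-])cc2)[CH:1]=[CH:4][O:6]1`

The bonds at stake, O6-C7, O6-C4, C1-C7 and C4-C1, are the four bonds of the ring in `C[C@@:7]1(c2ccc([N+](=O)[O-])cc2)[CH:1]=[CH:4][O:6]1>>C/[C:7](c1ccc([N+](=O)[O-])cc1)=[CH:1]/[CH:4]=[O:6]`. As drawn, from left to right, this step is a four-electron ring opening of a 2H-oxete.

The reactant holds a four-membered ring of one oxygen atom and three carbon atoms, with one double bond inside the ring. Around that ring, O6 is singly bonded to C7 and to C4, C7 is singly bonded to C1, and C1 and C4 share the double bond. C1 and C4 each bear one hydrogen. C7 is the one saturated ring carbon. Beyond its two ring bonds it bears a methyl group and a para-nitrophenyl group, which makes it a stereocentre, and the reactant is drawn with one defined configuration there. The aryl ring is joined to C7 directly, and its nitro group stands para to that junction. Neither the methyl group nor the aryl ring has a bond on the list of changes.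

O6-C7 is the one bond that breaks, and its loss opens the ring. O6-C4 rises to a double bond, C1-C7 rises to a double bond, and C4-C1 drops to a single bond. The product is an open chain in which C4 is an aldehyde carbon, still bearing its hydrogen, and C7 is an alkene carbon bearing the methyl and para-nitrophenyl groups. C7 is no longer a stereocentre, and the new alkene is drawn with the methyl group trans to C4.

Barriers from the reactant at its lowest located minimum, in electronic energy, in the gas phase, on geometries optimised at B3LYP-D3(BJ)/def2-SVP. This step's barrier is 22.4 kcal/mol at B3LYP-D3(BJ)/def2-SVP and 20.0 kcal/mol at B3LYP-D3(BJ)/def2-TZVP: it moves by -2.4 kcal/mol. Over 206 steps of the class, computed alike, that change has a median of -1.8 kcal/mol; its middle eight tenths run from -2.4 kcal/mol to -1.3 kcal/mol: this step lies at the lower edge of that span. The barrier at B3LYP-D3(BJ)/def2-SVP with the class's median added came within 0.6 kcal/mol of the barrier at B3LYP-D3(BJ)/def2-TZVP in eight of ten or more of these steps: allow for as much on a next step of the class. For this step too the sum came within the allowance: 20.6 kcal/mol, 0.6 kcal/mol from its barrier at B3LYP-D3(BJ)/def2-TZVP.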